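At the reactant end of the path stand two molecules, `O=[N+]([O-])c1ccc([N:5]=[N+:3]=[N-:2])cc1` and `CO[CH:6]=[CH2:9]`. The step as drawn is `O=[N+]([O-])c1ccc([N:5]=[N+:3]=[N-:2])cc1.CO[CH:6]=[CH2:9]>>CO[C@H:6]1[N:5](c2ccc([N+](=O)[O-])cc2)[N:3]=[N:2][CH2:9]1`. The step drawn here, read from left to right, is a 1,3-dipolar cycloaddition of an azide to an alkene.

In the azide, three nitrogen atoms form a chain, N5, N3 and N2, with N2 at its free end and N5 bonded to a benzene ring; a nitro group is bonded to the ring carbon opposite N5. In the alkene, C6 carries a methoxy group and a hydrogen, and C9 is a methylene end. Reading the two sides of the arrow, N5-C6 and N2-C9 are the new bonds: N5 meets the carbon with the methoxy group, and N2 meets the methylene end. These two bonds close the product ring of five atoms, N5, N3, N2, C9 and C6, so that N5 carries the nitrophenyl group and C6 the methoxy group. As drawn, C6-C9 drops to a single bond, and N5-N3 drops to a single bond.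

Throughout, energies are given in electronic energy at B3LYP-D3(BJ)/def2-SVP in the gas phase and a barrier is counted from the complex of the two partners, unless something else is named. Here, by bond order is meant the Wiberg bond order in the IAO basis.

How far apart are N5 and C6, and N2 and C9, at the start of the stretch in which the bonds change? In the calculation, the point at 2% of the stretch of the path in which the bonds change has an electronic energy at B3LYP-D3(BJ)/def2-SVP in the gas phase of 9.1 kcal/mol above the complex of the two partners, with 2.58 Å for N5-C6 (bond order 0.05), 2.60 Å for N2-C9 (0.06).

Where does the transition state lie? The transition state lies at 38% of the stretch of the path in which the bonds change. How high does it stand? The calculation gives a barrier that comes to 16.3 kcal/mol above the complex of the two partners, in electronic energy at B3LYP-D3(BJ)/def2-SVP in the gas phase. Beside it stands a barrier that comes to 21.7 kcal/mol above the complex of the two partners, in electronic energy at ωB97M-V/def2-TZVP//B3LYP-D3(BJ)/def2-SVP in the gas phase.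

How far have the two forming bonds come at the transition state? Early or late is judged here by the bond orders: on average the two forming bonds have come 33% of their way at the transition state (early under 40%, late over 60%), which makes it early; the place on the way, in per cent of the stretch, is a second measure. Which of them has come further there? N2-C9 is further along than N5-C6 at the transition state.

Of the two new bonds, N5-C6 joins the two atoms that carry the substituents; N2 and C9 carry neither group. Do the two bonds change together or one after the other? Along the path N2-C9 changes before N5-C6. N2-C9 is half changed at 42% of the stretch of the path in which the bonds change, whereas N5-C6 is half changed at 64% of that stretch. Along the path the bonds change in one stage.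

Back at N5-C6 and N2-C9, the point at 97% of the stretch of the path in which the bonds change has an electronic energy at B3LYP-D3(BJ)/def2-SVP in the gas phase of 11.1 kcal/mol below the complex of the two partners, with 1.63 Å for N5-C6 (bond order 0.83), 1.48 Å for N2-C9 (0.99). The path goes on beyond the point at 97% of that stretch: the energy there is still 12.9 kcal/mol above the minimum at the product end of the path. The step has a reaction energy of -24.0 kcal/mol between the minima at the two ends of the path, in electronic energy at B3LYP-D3(BJ)/def2-SVP in the gas phase.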